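Which bonds have to be made and which broken, named by their atom labels, in `O=[N+]([O-])c1cccc([C:1]#[N+:6][N-:9][C:8](c2ccccc2)=[O:3])c1>>O=[N+]([O-])c1cccc(-[c:1]2[o:3][c:8](-c3ccccc3)[n:9][n:6]2)c1`?

As drawn, from left to right, this step is a ring closure of an N-acyl nitrile imine to a 1,3,4-oxadiazole.

C1-O3 forms, and it is the one new bond on the product side. Each pair of atoms bonded in the reactant stays bonded in the product, which leaves no bond gone; the other changes are changes of bond multiplicity.

What does the reactant look like? It is an open chain that runs C1, N6, N9, C8, O3, with C1 and O3 at its two ends. C1 is triply bonded to N6. N6 carries a formal positive charge and N9 a formal negative charge. C8 is a carbonyl carbon, doubly bonded to O3.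

What sits at the two carbons of the chain? C1 carries a phenyl ring with a nitro group meta to the point of attachment. C8 carries a phenyl ring with no substituent.

What does the product look like? It has a five-membered ring. That ring runs C1, O3, C8, N9, N6 and back to C1, and the formal charges on N6 and N9 are gone.

How do the drawn bonds of the chain differ in that ring? In a Kekulé drawing of the product, C8-O3 drops to a single bond and N9-C8 rises to a double bond. C1-N6, triple in the reactant, is double in that drawing.

The comparison is of electronic energies in the gas phase; a reaction energy is the difference between the reactant and the product, each at its lowest located minimum; the geometries come from B3LYP-D3(BJ)/def2-SVP and stay the same at both levels. The reaction energy of this step is -33.8 kcal/mol at B3LYP-D3(BJ)/def2-SVP, -42.9 kcal/mol at ωB97M-V/def2-TZVP: the reaction energy shifts by -9.1 kcal/mol. Among the 134 steps counted for this class, the shift has its median at -8.9 kcal/mol; -9.7 kcal/mol to -8.1 kcal/mol holds eight of ten; among those counted, this step lies inside that span. With a further step of this class in hand, the class's rule gives that step's reaction energy at ωB97M-V/def2-TZVP as the one at B3LYP-D3(BJ)/def2-SVP less 8.9 kcal/mol; 0.8 kcal/mol is the margin (how far that span reaches from its median); it is the shift's spread that the margin measures: how near either level comes to the true value is another matter. Worked on this step, -33.8 kcal/mol less 8.9 kcal/mol makes -42.7 kcal/mol; at ωB97M-V/def2-TZVP the calculation gives -42.9 kcal/mol; the two values lie 0.2 kcal/mol apart, inside the margin.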